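`[F:2][C:4][F:5].CCCC(C)(C)[C:6]#[CH:9]>>CCCC(C)(C)[C:6]1=[CH:9][C:4]1([F:2])[F:5]`

`[F:2][C:4][F:5].CC(C)(c1ccccc1)[C:6]#[CH:9]>>CC(C)(c1ccccc1)[C:6]1=[CH:9][C:4]1([F:2])[F:5]`

Read from left to right, both reactions drawn here are of one class: each is an addition of a singlet carbene to an alkyne (a cyclopropene forms).

The propyl member and the phenyl member share one carbene partner, in which the carbon atom C4 carries the two fluorine atoms F2 and F5 and a free valence pair. They also share the reacting end of the alkyne partner: a terminal triple bond between C6 and C9, with a hydrogen atom on C9 and a quaternary carbon on C6. In each reaction two bonds form, C4-C9 and C4-C6, and no drawn bond breaks. The quaternary carbon bears two methyl groups in both alkynes. Its third substituent is the one group that differs: an open propyl chain in the propyl member and a phenyl ring in the phenyl member. This group is attached to the quaternary carbon, which is the neighbour of C6, so it stands one position further off than any atom next to the reacting atoms. Each product is a cyclopropene whose three-membered ring consists of C4, C6 and C9, with F2 and F5 on C4 and a double bond drawn between C6 and C9; the quaternary carbon with its substituents is attached to the ring at C6.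

At 1.0 kcal/mol or less a gap counts as too close to call; both members' barriers are counted from the separated molecules; each structure is the one optimised at B3LYP-D3(BJ)/def2-SVP, whatever the level of its energy; the numbers compared are electronic energies in the gas phase.

The propyl member's barrier stands at 4.1 kcal/mol and the phenyl member's at 5.7 kcal/mol at B3LYP-D3(BJ)/def2-SVP; the propyl member's is the lower by 1.6 kcal/mol.

At ωB97M-V/def2-TZVP the barrier is 11.0 kcal/mol for the propyl member and 12.2 kcal/mol for the phenyl member; between the two lies a gap of 1.2 kcal/mol, the propyl member being the lower.

The barriers move by +6.9 kcal/mol for the propyl member and by +6.5 kcal/mol for the phenyl member between B3LYP-D3(BJ)/def2-SVP and ωB97M-V/def2-TZVP: the gap (the phenyl member's barrier less the propyl member's) goes from +1.6 kcal/mol to +1.2 kcal/mol and so moves by 0.4 kcal/mol.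

Across 84 counted pairs of 41 reactions in this class, the same change of level moves a barrier by 6.6 kcal/mol in the median and a pair's gap by 0.3 kcal/mol, sizes without sign; eight of ten gaps move by 0.7 kcal/mol or less; where the gap is called at B3LYP-D3(BJ)/def2-SVP, in 36 pairs, the order holds at ωB97M-V/def2-TZVP in 22, turns in none and is too close to call in 14; this pair is among those counted.

As for a further pair of this class, take the gap at B3LYP-D3(BJ)/def2-SVP as the estimate of the gap at ωB97M-V/def2-TZVP, usually to within 0.7 kcal/mol; a single barrier is another matter: its median move, 6.6 kcal/mol, is at least twice the gap's, 0.3 kcal/mol; what is counted is what the change of level does to a pair's gap, not the error of either level.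

With 0.4 kcal/mol, the move of this pair's gap lies within the allowance of 0.7 kcal/mol; the order of the two holds, with the propyl member the lower at B3LYP-D3(BJ)/def2-SVP as at ωB97M-V/def2-TZVP.

How often such an estimate holds was counted on some computed cases of the class; for further cases it may hold less often.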